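A forecaster working blind had the structures, the bonds that change, the level and the medium, and it had no number from any calculation. The reaction as drawn is `C=[C:9](N)[NH:5][C:3](N)=[C:7](C)C>>[H]/[N:5]=[C:3](/N)[C:7](C)(C)[C:9](=C)N`. In the reactant, N5 links C9 and C3. C9 bears an amino group and a methylene end, while C3 bears an amino group and a double bond to C7, and C7 carries two methyl groups. C9-C7 forms and N5-C9 breaks, so C9 moves from N5 to C7. N5-C3 rises to a double bond and C3-C7 drops to a single bond. The reacting atoms N5, C3, C7 and C9 form a ring of four atoms at the transition state.

The forecaster reasoned that orbital overlap would be poor for a concerted shift through this compact four-centred arrangement. It argued that polarity should soften this cost. C9 should take on cationic character over its amino nitrogen and the vinyl carbon as the bond to N5 stretched. The unit of N5, C3 and C7 should take on anionic character in return. The forecaster pictured a tight and strongly polarised structure resembling an ion pair, with C9 staying close to both N5 and C7. The two methyl groups on C7 should add to the cost of forming the new quaternary carbon. The forecaster assumed that no solvent would be there to help the charge separation. It judged the height of the barrier from these opposing factors. For the geometry, the forecaster expected C9 to stand roughly midway between its origin and its destination, with both partial bonds long. The bond to N5 should be stretched, and the forming bond to C7 should be somewhat longer still. The bond being lost should be about as advanced as the bond being made, and the transition state should sit centrally between reactant and product.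

The calculation supplies the energies next, and the level is B3LYP-D3(BJ)/def2-SVP in the gas phase and the energies are given in electronic energy, unless something else is named; a barrier is counted from the minimum at the reactant end of the path. Across the whole rearrangement it finds a -7.4 kcal/mol reaction energy in electronic energy between the minima at the two ends of the path at B3LYP-D3(BJ)/def2-SVP in the gas phase. The climb comes out as an 82.7 kcal/mol barrier in electronic energy above the minimum at the reactant end of the path at B3LYP-D3(BJ)/def2-SVP in the gas phase. The blind forecast of 33.0 kcal/mol for the barrier in electronic energy above the minimum at the reactant end of the path at B3LYP-D3(BJ)/def2-SVP in the gas phase lies 49.7 kcal/mol under the calculated value.

How long are the two partial bonds? On the side of the bond that breaks, the reactant has N5-C9 at 1.40 Å at the reactant end of the path, and the transition state shows N5-C9 at 2.13 Å at the transition state. The forecast of 1.98 Å for N5-C9 is 0.15 Å shorter than the calculated value and counts as a hit. On the side of the new bond, the product carries C9-C7 at 1.53 Å at the product end of the path, and the transition state shows C9-C7 at 2.28 Å at the transition state. The forecast of 2.25 Å for C9-C7 is 0.03 Å shorter than the calculated value and counts as a hit.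

How far have the bonds come at this point on the path? For that question, bond orders are Wiberg bond orders in the IAO basis and charges are IAO charges. In the optimised structure, the two bonds to the migrating carbon carry an N5-C9 bond order of 0.31 at the transition state and a C9-C7 bond order of 0.24. The other two bonds that change carry an N5-C3 bond order of 1.24 and a C3-C7 bond order of 1.17. Measured against the two ends of the path, N5-C9 has covered 72% of the way to its product bond order, and C9-C7 has covered 23% of the way to its product bond order. At the transition state, C9-C7 is less advanced than N5-C9. The two bonds are thus further apart in their progress than in the blind forecast, which had them about equally advanced. Which bond moves first, and does anything interrupt the change? Along the path N5-C9 changes before C9-C7, and along the path the bonds change in one stage. On average the two forming and breaking bonds stand at 48% of their change in bond order at the transition state. The blind forecast that the transition state would be central holds: the transition state is central.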